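`Cn1[cH:7][n:6][n:8][c:3]1O`

The bonds change among C3, C7, N6 and N8, and at the saddle point C3 and C7 form a ring of three with the methyl-bearing nitrogen. That is where I start when I read this result, and the drawn structures tell the rest.

The starting material `Cn1[cH:7][n:6][n:8][c:3]1O` is a five-membered ring. C3 carries the hydroxyl group, C7 carries a hydrogen, and both carbons are bonded to the nitrogen that bears the methyl group. N8 sits next to C3, N6 sits next to C7, and the two nitrogens are joined to each other. In the product `CN1[CH:7]2[N:6]=[N:8][C:3]12O` the C3-C7 bond forms across the ring. C3-N8 drops to a single bond, C7-N6 drops to a single bond, and N8-N6 rises to a double bond. So the single ring has turned into two fused rings that share the new bond: a three-membered one holding the methyl-bearing nitrogen, and a four-membered one holding the nitrogen-nitrogen double bond.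

The saddle point and the minima on both sides of it were optimised at B3LYP-D3(BJ)/def2-SVP; every other level is a single point on those structures.

What does a chemist want to know from here? How high is the climb to the saddle point at the level that found the structures? What do the other two levels make of the same climb? How many kilocalories does the barrier move when the level is changed? And what does the product cost against the starting ring?

One convention comes ahead of the energies: unless something else is named, an energy here is an electronic energy at B3LYP-D3(BJ)/def2-SVP in the gas phase, and a barrier is counted from the minimum at the reactant end of the path.

For the climb itself, keeping the structures of the saddle point and of the minima on both sides as B3LYP-D3(BJ)/def2-SVP gave them, the barrier in electronic energy above the minimum at the reactant end of the path in the gas phase is 111.8 kcal/mol at B3LYP-D3(BJ)/def2-SVP, 109.5 kcal/mol at M06-2X/def2-TZVP and 107.0 kcal/mol at ωB97M-V/def2-TZVP.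

Now the reaction energies, in the same order of levels. For the geometry's own level the calculation finds a 96.9 kcal/mol reaction energy in electronic energy between the minima at the two ends of the path at B3LYP-D3(BJ)/def2-SVP in the gas phase. Next comes a 91.0 kcal/mol reaction energy in electronic energy between the minima at the two ends of the path at M06-2X/def2-TZVP//B3LYP-D3(BJ)/def2-SVP in the gas phase. The third value is an 89.5 kcal/mol reaction energy in electronic energy between the minima at the two ends of the path at ωB97M-V/def2-TZVP//B3LYP-D3(BJ)/def2-SVP in the gas phase.

That leaves the movement of the barrier from level to level. Set against B3LYP-D3(BJ)/def2-SVP, M06-2X/def2-TZVP//B3LYP-D3(BJ)/def2-SVP lowers the barrier, counted from the minimum at the reactant end of the path, by 2.2 kcal/mol, both in electronic energy in the gas phase. Set against B3LYP-D3(BJ)/def2-SVP, ωB97M-V/def2-TZVP//B3LYP-D3(BJ)/def2-SVP lowers the barrier, counted from the minimum at the reactant end of the path, by 4.7 kcal/mol, both in electronic energy in the gas phase.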